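I start with what is drawn. The first reactant is `C/[N+:3]([CH2-:7])=[CH:4]/[C:9](C)=O`. N3 stands in the middle, carries a methyl group and has a formal positive charge. On one side of it sits C7, a bare methylene end with a formal negative charge. On the other side sits C4, joined to N3 by a double bond. C4 has one hydrogen and an acetyl group, attached through the carbonyl carbon C9. So one end of this molecule is substituted and the other end is bare.

The second reactant is `COC(=O)OC[C:5]#[CH:6]`. Its triple bond joins C5 and C6. C6 is the terminal carbon and carries a hydrogen. C5 carries a methylene group, and that methylene is tied through oxygen to a methyl carbonate. Here too, one end is substituted and the other is bare.

Two ends meet two ends, so I count two ways to join these molecules. The substituted carbon at unsubstituted carbon path is `C/[N+:3]([CH2-:7])=[CH:4]/[C:9](C)=O.COC(=O)OC[C:5]#[CH:6]>>COC(=O)OC[C:5]1=[CH:6][C@@H:4]([C:9](C)=O)[N:3](C)[CH2:7]1`. Here C4-C6 forms and C7-C5 forms. The substituted carbon at substituted carbon path is `C/[N+:3]([CH2-:7])=[CH:4]/[C:9](C)=[O:2].COC(=O)OC[C:5]#[CH:6]>>COC(=O)OC[C:5]1=[CH:6][CH2:7][N:3](C)[C@@H:4]1[C:9](C)=[O:2]`. Here C4-C5 forms and C7-C6 forms. Each product is a ring of five atoms with one nitrogen in it. Each product has a double bond between C5 and C6 as drawn, and the N3-C4 double bond has dropped to a single bond.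

Which pairing should be favoured? From the structures alone, the forecaster reasoned that the acetyl group on C4 would pull electron density toward its oxygen. The forecaster reasoned that the nucleophilic character of that molecule would then gather on C7. The forecaster judged that C6 would be the more electrophilic and more accessible end of the triple bond. The forecaster thought that C7-C6 would be the decisive bond. The forecaster argued that this electronic match should outweigh the cost of bringing the acetyl group near the carbonate arm. The forecaster expected that the substituted carbon at substituted carbon path would have the lower barrier.

The level is ωB97M-V/def2-TZVP//B3LYP-D3(BJ)/def2-SVP in the gas phase, the energies are given in electronic energy and a barrier is counted from the separated molecules, unless something else is named. On the barriers, the blind forecast that the substituted carbon at substituted carbon path would have the lower barrier does not hold: the barrier in electronic energy above the separated molecules at ωB97M-V/def2-TZVP//B3LYP-D3(BJ)/def2-SVP in the gas phase on the substituted carbon at substituted carbon path, 3.3 kcal/mol, and that on the substituted carbon at unsubstituted carbon path, 2.9 kcal/mol, are about the same.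

Now I follow each path to its saddle point. By bond order is meant the Wiberg bond order in the IAO basis, by charge the IAO charge, at B3LYP-D3(BJ)/def2-SVP. I begin with the pairing of C4 with C6, where C4-C6 at the transition state of the substituted carbon at unsubstituted carbon path, 2.40 Å, and C7-C5, 2.42 Å, are about the same. I note the progress of the two bonds too: at the transition state of the substituted carbon at unsubstituted carbon path, C7-C5 and C4-C6 are about equally far along. At that saddle point the two carbons of the old triple bond carry a charge of -0.22 e on C6 at the transition state of the substituted carbon at unsubstituted carbon path and a charge of -0.10 e on C5.

Now I turn to the other pairing, where C7-C6 at the transition state of the substituted carbon at substituted carbon path, 2.26 Å, is shorter than C4-C5, 2.55 Å. The same two carbons there carry a charge of -0.23 e on C6 at the transition state of the substituted carbon at substituted carbon path and a charge of -0.06 e on C5. I check the two atoms of the other reactant next. The two paths are about the same in the charge on C4 and the charge on C7, all at the transition state.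

I set the two barriers side by side. The barrier in electronic energy above the separated molecules at ωB97M-V/def2-TZVP//B3LYP-D3(BJ)/def2-SVP in the gas phase of the substituted carbon at unsubstituted carbon path and that of the substituted carbon at substituted carbon path lie 0.4 kcal/mol apart, which counts as about the same. I name the verdict plainly: the substituted carbon at unsubstituted carbon path and the substituted carbon at substituted carbon path lie too close to name a winner.

How far has each saddle point come along its path? The transition state is early in both paths.

That leaves the products. The reaction energy in electronic energy between the separate, relaxed molecules of the two sides at ωB97M-V/def2-TZVP//B3LYP-D3(BJ)/def2-SVP in the gas phase on the substituted carbon at substituted carbon path, -74.7 kcal/mol, and that on the substituted carbon at unsubstituted carbon path, -74.0 kcal/mol, are about the same.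

Last I turn to the geometry's own level, where the barrier in electronic energy above the separated molecules at B3LYP-D3(BJ)/def2-SVP in the gas phase on the substituted carbon at substituted carbon path, -0.5 kcal/mol, and that on the substituted carbon at unsubstituted carbon path, -1.2 kcal/mol, are about the same.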